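The problem I give myself: for the rearrangement `C[C:3](C)([N:7]=[C:9]=O)[NH2:8]>>C[C:3](C)=[N:7][C:9](=O)[NH2:8]`, how high is the barrier, and how long are N8-C9 and C3-N8 at the transition state? On the convention, barriers are counted from the reactant as the data set optimised it on its own; unless something else is named they are given in electronic energy, in the gas phase, at B3LYP-D3/TZVP. The energies are the RGD1 data set's own, at B3LYP-D3/TZVP; the set assigned the saddle point to this reaction with a trained classifier and reports no path followed from it at a DFT level; bond orders and charges are ours, at B3LYP-D3(BJ)/def2-SVP on the data set's geometries.

I read the reactant. C3 carries two methyl groups, the amino nitrogen N8 and the isocyanate nitrogen N7. N7 is double-bonded to C9, and C9 is double-bonded to oxygen. Now the product. N8 sits on C9, which keeps its oxygen. C3 keeps its two methyl groups and is double-bonded to N7.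

I list the changes. N8-C9 forms. C3-N8 breaks. C3-N7 rises to a double bond. N7-C9 drops to a single bond. The amino group keeps both hydrogens on either side, so no hydrogen changes its place. That is the whole bookkeeping.

What kind of transition state is this? The reacting atoms are C3, N7, C9 and N8. C3 is bonded to N7, N7 to C9, and N8 is shared between C9 and C3. So they close a ring of four atoms. I commit to that.

How close has N8 come to C9, and how long is its old bond to C3? The calculation gives N8-C9 at 1.55 Å and C3-N8 at 2.01 Å at the transition state.

What do these distances mean as bonding? A word on terms: by bond order is meant the Wiberg bond order in the IAO basis, by charge the IAO charge, at B3LYP-D3(BJ)/def2-SVP on the data set's geometries. At the saddle point I find a bond order of 0.81 for N8-C9 at the transition state and a bond order of 0.43 for C3-N8. What about the two bonds of the ring that stay in place? There the calculation gives a bond order of 1.28 for C3-N7 and a bond order of 1.38 for N7-C9.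

Where does the saddle point stand between the two sides? On the average, the two forming and breaking bonds have made 65% of their change in bond order on average. In the calculation's classification, the transition state is late.

How high is the climb? The calculation gives a 42.3 kcal/mol barrier in electronic energy at B3LYP-D3/TZVP in the gas phase (above the reactant as the data set optimised it on its own).

How do the two sides compare in energy? The calculation gives a reaction energy of -4.3 kcal/mol in electronic energy at B3LYP-D3/TZVP in the gas phase (between the molecules of the two sides, each as the data set optimised it on its own).

And the way back? For that the calculation gives a reverse barrier of 46.7 kcal/mol in electronic energy at B3LYP-D3/TZVP in the gas phase (above the product as the data set optimised it on its own).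

The answer: a barrier of 42.3 kcal/mol in electronic energy at B3LYP-D3/TZVP in the gas phase (above the reactant as the data set optimised it on its own); N8-C9 at 1.55 Å and C3-N8 at 2.01 Å at the transition state.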